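`C=C/[CH:3]=[CH:4]\[CH:5]=[C:8](\Cl)[CH2:2]C(C)(C)C`

Let me read the drawing first. C2 carries a tert-butyl group and two hydrogens, one of them H2. C8, the neighbour of C2, carries the chlorine. C3 carries a vinyl group and stands at the other end of the stretch C2, C8, C5, C4, C3. The step as drawn is `C=C/[CH:3]=[CH:4]\[CH:5]=[C:8](\Cl)[CH2:2]C(C)(C)C>>C=C[CH2:3]/[CH:4]=[CH:5]\[C:8](Cl)=[CH:2]\C(C)(C)C`.

I list the changes. H2-C2 breaks and H2-C3 forms. C2-C8 rises to a double bond, and C8-C5 drops to a single bond. C5-C4 rises to a double bond, and C4-C3 drops to a single bond. C3 ends with two hydrogens and C2 with one.

As drawn, from left to right, this step is a [1,5]-sigmatropic hydrogen shift.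

Next, the height of the climb. The forecaster pictured the chain folding to let H2 bridge C2 and C3. It reasoned that the tert-butyl group on C2 and the chlorine on C8 would each lower the barrier a little. It argued that bending the conjugated chain would work against them. The forecaster argued that the product would lose one unit of extended conjugation. The forecaster mistakenly took the C2-C8 double bond to be more substituted, though it is trisubstituted just like the reactant's C8-C5 double bond, and judged that this supposed gain would pay back only part of that loss. It concluded that the step would be a little uphill.

I need an energy now. Unless something else is named, an energy here is an electronic energy at ωB97M-V/def2-TZVP on geometries from B3LYP-D3(BJ)/def2-SVP in the gas phase, and a barrier is counted from the reactant at its lowest located minimum.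

For the climb itself, the calculation gives a barrier in electronic energy above the reactant at its lowest located minimum at ωB97M-V/def2-TZVP//B3LYP-D3(BJ)/def2-SVP in the gas phase that comes to 44.6 kcal/mol. The blind forecast of 32.0 kcal/mol for the barrier in electronic energy above the reactant at its lowest located minimum at ωB97M-V/def2-TZVP//B3LYP-D3(BJ)/def2-SVP in the gas phase came out 12.6 kcal/mol too low.

I keep the same geometries and swap the level. Keeping the structures of the saddle point and of the minima on both sides as B3LYP-D3(BJ)/def2-SVP gave them, the barrier in electronic energy above the reactant at its lowest located minimum in the gas phase is 41.9 kcal/mol at B3LYP-D3(BJ)/def2-SVP, 46.4 kcal/mol at B3LYP/6-31G(d), 44.9 kcal/mol at M06-2X/6-31G(d) and 44.6 kcal/mol at ωB97M-V/def2-TZVP.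

Now each shift, one level at a time. Set against B3LYP-D3(BJ)/def2-SVP, B3LYP/6-31G(d)//B3LYP-D3(BJ)/def2-SVP raises the barrier, counted from the reactant at its lowest located minimum, by 4.5 kcal/mol, both in electronic energy in the gas phase. Set against B3LYP-D3(BJ)/def2-SVP, M06-2X/6-31G(d)//B3LYP-D3(BJ)/def2-SVP raises the barrier, counted from the reactant at its lowest located minimum, by 3.0 kcal/mol, both in electronic energy in the gas phase.

Solvent models come last. I start with two models of one solvent. Going from the gas phase to a conductor-like polarizable continuum model of acetonitrile at B3LYP-D3(BJ)/def2-SVP, in electronic energy, raises the barrier, counted from the reactant at its lowest located minimum, by 1.1 kcal/mol. Going from the gas phase to the SMD (solvation model based on density) continuum model of acetonitrile at B3LYP-D3(BJ)/def2-SVP, in electronic energy, raises the barrier, counted from the reactant at its lowest located minimum, by 1.3 kcal/mol.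

Then the same two models of a second solvent. Going from the gas phase to a conductor-like polarizable continuum model of toluene at B3LYP-D3(BJ)/def2-SVP, in electronic energy, moves the barrier, counted from the reactant at its lowest located minimum, by 0.6 kcal/mol, which counts as about the same. Going from the gas phase to the SMD (solvation model based on density) continuum model of toluene at B3LYP-D3(BJ)/def2-SVP, in electronic energy, moves the barrier, counted from the reactant at its lowest located minimum, by 0.6 kcal/mol, which counts as about the same.

Where does the step lead? I read a reaction energy in electronic energy between the minima at the two ends of the path at B3LYP-D3(BJ)/def2-SVP in the gas phase that comes to 2.2 kcal/mol. I also have a reaction energy in electronic energy between the minima at the two ends of the path at ωB97M-V/def2-TZVP//B3LYP-D3(BJ)/def2-SVP in the gas phase that comes to 1.0 kcal/mol. I note a reaction energy in electronic energy between the separate, relaxed molecules of the two sides at ωB97M-V/def2-TZVP//B3LYP-D3(BJ)/def2-SVP in the gas phase that comes to 7.3 kcal/mol. The blind forecast of 3.0 kcal/mol for the reaction energy in electronic energy between the separate, relaxed molecules of the two sides at ωB97M-V/def2-TZVP//B3LYP-D3(BJ)/def2-SVP in the gas phase came out 4.3 kcal/mol too low.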